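The forecaster thought at once of a migration closed into a small ring. In the reactant `[H]/N=C\[C:4](=[C:2]=C)[NH:3][C:7](=O)O` the carboxyl carbon C7 is bonded to N3, N3 to C4, and C4 to the allene carbon C2. In the product `[H]/N=C\[C:4]([C:2](=C)[C:7](=O)O)=[N:3]/[H]` C7 is bonded to C2. C7-C2 forms and C7-N3 breaks. As drawn, C4-N3 rises to a double bond and C4-C2 drops to a single bond. The reacting atoms form a ring of four atoms at the saddle point.

How high would the barrier be? The forecaster reasoned that a four-centre shift of this kind is electronically unfavourable and should cost a good deal of energy. It thought that an electrophilic migrating carbon and a nucleophilic allene carbon would ease the step somewhat.

What should the saddle point look like? The forecaster pictured charge separation there, and it expected the bond from C7 to nitrogen to be well stretched. It expected the new bond from C7 to carbon to be only partly made.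

Where between the two sides would the saddle point lie? The forecaster expected an energy release that would pull the saddle point toward the reactant. It held that the four-membered arrangement would keep the saddle point in the middle, and its guess was central.

What geometry does the calculation give? The saddle point shows C7-C2 at 1.93 Å and C7-N3 at 1.55 Å at the transition state.

How is the change in bonding counted? For what comes next, charges are IAO charges and bond orders are Wiberg bond orders in the IAO basis, at B3LYP-D3(BJ)/def2-SVP on the data set's geometries. The calculation gives C7-C2 with a bond order of 0.47 at the transition state and C7-N3 with a bond order of 0.77. The two bonds of the carbon-nitrogen backbone show C4-N3 with a bond order of 1.42 and C4-C2 with a bond order of 1.31.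

How far has each of the two main bonds come? On that point, C7-C2 stands at 50% of its change in bond order, and C7-N3 stands at 30% of its change in bond order. C7-C2 is further along than C7-N3 at the transition state. On average the two forming and breaking bonds stand at 40% of their change in bond order at the transition state, and the calculation gives a synchronicity of 0.74 at the transition state.

Where does the charge sit? The calculation puts C7 with a charge of 0.54 e at the transition state, N3 with a charge of -0.26 e and C2 with a charge of -0.13 e.

How are the energies counted? Here barriers are counted from the reactant as the data set optimised it on its own; unless something else is named they are given in electronic energy, in the gas phase, at B3LYP-D3/TZVP. The energies are the RGD1 data set's own, at B3LYP-D3/TZVP; the set assigned the saddle point to this reaction with a trained classifier and reports no path followed from it at a DFT level; bond orders and charges are ours, at B3LYP-D3(BJ)/def2-SVP on the data set's geometries.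

How high is the climb? The calculation gives a barrier of 56.8 kcal/mol in electronic energy at B3LYP-D3/TZVP in the gas phase (above the reactant as the data set optimised it on its own).

What separates the two sides? The calculation gives a reaction energy of -4.9 kcal/mol in electronic energy at B3LYP-D3/TZVP in the gas phase (between the molecules of the two sides, each as the data set optimised it on its own).

And the way back? For the reverse reaction it gives a reverse barrier of 61.8 kcal/mol in electronic energy at B3LYP-D3/TZVP in the gas phase (above the product as the data set optimised it on its own).

What became of the guesses? On the barrier: the blind forecast of 40.0 kcal/mol for the barrier in electronic energy at B3LYP-D3/TZVP in the gas phase (above the reactant as the data set optimised it on its own) came out 16.8 kcal/mol too low.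

On the forming bond: the blind forecast of 2.10 Å for C7-C2 at the transition state came out 0.17 Å too long.

On the breaking bond: the forecast of 1.90 Å for C7-N3 came out 0.35 Å too long.

On the position of the saddle point: the blind forecast that the transition state would be central does not hold: the saddle point is early.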